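`CCO[C:5](=[CH2:7])[CH2:9][N+:6](C)(C)[O-:3]`

Here you have a nitrogen, N6, bearing two methyl groups and an oxygen, O3. N6 is linked through the methylene C9 to C5, which carries an ethoxy group and a double bond to the methylene end C7: `CCO[C:5](=[CH2:7])[CH2:9][N+:6](C)(C)[O-:3]>>CCO[C:5]([CH2:7][O:3][N:6](C)C)=[CH2:9]`. On the left, N6 has a formal positive charge and O3 a formal negative charge; the product on the right carries no formal charge.

What has to change? C7-O3 forms and C9-N6 breaks. C7-C5 drops to a single bond, and C5-C9 rises to a double bond. On both sides, O3 is attached to N6 and the ethoxy group sits on C5. The step drawn here, read from left to right, is a [2,3]-Meisenheimer rearrangement of an allylic amine oxide.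

Now to the calculation. The saddle point and the minima on both sides were optimised at B3LYP-D3(BJ)/def2-SVP, and each other level here is a single point on those structures. Throughout, energies are given in electronic energy at B3LYP-D3(BJ)/def2-SVP in the gas phase and a barrier is counted from the reactant at its lowest located minimum, unless something else is named.

What does a change of level do to this barrier, and in which direction? Start with the level that shares its basis set with the geometry's own level. Going from B3LYP-D3(BJ)/def2-SVP to ωB97X-D/def2-SVP//B3LYP-D3(BJ)/def2-SVP, in electronic energy in the gas phase, raises the barrier, counted from the reactant at its lowest located minimum, by 7.0 kcal/mol. Now take the level that changes the basis set as well. Going from B3LYP-D3(BJ)/def2-SVP to ωB97M-V/def2-TZVP//B3LYP-D3(BJ)/def2-SVP, in electronic energy in the gas phase, raises the barrier, counted from the reactant at its lowest located minimum, by 13.5 kcal/mol.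

So how high is the barrier at each level? The calculation yields a barrier of 14.8 kcal/mol at B3LYP-D3(BJ)/def2-SVP in the gas phase, in electronic energy, above the reactant at its lowest located minimum. With the first single point, you get a barrier of 21.8 kcal/mol at ωB97X-D/def2-SVP//B3LYP-D3(BJ)/def2-SVP in the gas phase, in electronic energy, above the reactant at its lowest located minimum. With the second, the calculation arrives at a barrier of 28.3 kcal/mol at ωB97M-V/def2-TZVP//B3LYP-D3(BJ)/def2-SVP in the gas phase, in electronic energy, above the reactant at its lowest located minimum.

And where does the product lie relative to the reactant? Keep the same order of levels. The geometry's own level gives a -15.4 kcal/mol reaction energy at B3LYP-D3(BJ)/def2-SVP in the gas phase, in electronic energy, between the reactant and the product, each at its lowest located minimum. The first single point comes to a -15.9 kcal/mol reaction energy at ωB97X-D/def2-SVP//B3LYP-D3(BJ)/def2-SVP in the gas phase, in electronic energy, between the reactant and the product, each at its lowest located minimum. The second brings you to a -11.6 kcal/mol reaction energy at ωB97M-V/def2-TZVP//B3LYP-D3(BJ)/def2-SVP in the gas phase, in electronic energy, between the reactant and the product, each at its lowest located minimum.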